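`C=[C:7](O)[NH:5][C:3](N)=[O:9]`

Student: What does swapping the methyl group on C3 for an amino group do to the barrier of this shift?

Let us begin with what the drawings show. The amino member is `C=[C:7](O)[NH:5][C:3](N)=[O:9]>>[H]/[N:5]=[C:3](/N)[O:9][C:7](=C)O`, and the methyl member is `C=[C:7](O)[NH:5][C:3](C)=[O:9]>>[H]/[N:5]=[C:3](/C)[O:9][C:7](=C)O`. In both reactants N5 is bonded to C7 and to C3, and C3 carries a double bond to O9. C7 bears a hydroxyl group and a terminal methylene group. In both products C7 sits on O9. Between the two drawings C7-O9 forms and N5-C7 breaks, N5-C3 rises to a double bond, and C3-O9 drops to a single bond. The four reacting atoms N5, C3, O9 and C7 make a ring of four atoms at the saddle point. The group that varies stands on C3. C3 gains and loses no partner, but it is bonded to both N5 and O9, the two atoms that exchange C7.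

What would one say from the structures alone? The forecaster reasoned that an amino group pushes electron density toward O9 and should make that oxygen the stronger nucleophile toward C7. It also expected the amino group to stabilise whatever positive character builds at C3 in the four-membered arrangement. The methyl group was thought to offer only weak donation, so the forecaster expected that member to pay more. The forecaster thought the amino group would also stabilise its own reactant, so the advantage should stay moderate. Weighing these, it expected the amino member to have the barrier below the other by a moderate gap.

Now we need energies, and a convention for them: barriers are counted from the reactant as the data set optimised it on its own; unless something else is named they are given in electronic energy, in the gas phase, at B3LYP-D3/TZVP. The energies are the RGD1 data set's own, at B3LYP-D3/TZVP; the set assigned each saddle point to its reaction with a trained classifier and reports no path followed from any of them at a DFT level; bond orders and charges are ours, at B3LYP-D3(BJ)/def2-SVP on the data set's geometries.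

For the pair the calculation gives this result: the barrier in electronic energy at B3LYP-D3/TZVP in the gas phase (above the reactant as the data set optimised it on its own) of the amino member lies 2.1 kcal/mol above that of the methyl member. On which member has which barrier: the blind forecast that the amino member would have the lower barrier does not hold: the barrier in electronic energy at B3LYP-D3/TZVP in the gas phase (above the reactant as the data set optimised it on its own) for the methyl member, 66.9 kcal/mol, is lower than that for the amino member, 69.0 kcal/mol. On the size of the gap: the blind forecast of 3.0 kcal/mol for the gap by which the amino member would lie below the other, both barriers taken in electronic energy at B3LYP-D3/TZVP in the gas phase (above the reactant as the data set optimised it on its own), came out 5.1 kcal/mol too large.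

Next, the two saddle points. A word on the yardstick: bond orders are Wiberg bond orders in the IAO basis, at B3LYP-D3(BJ)/def2-SVP on the data set's geometries. The group on C3 is a neighbour of O9 and of N5, and the bonds to ask about are C7-O9 and N5-C7. For one member the calculation finds that at the transition state of the amino member, N5-C7 is further along than C7-O9. For the other it finds that at the transition state of the methyl member, N5-C7 is further along than C7-O9. Setting the two side by side, the two members are about the same in the C7-O9 distance, the N5-C7 distance, the mean share of their change in bond order that the two forming and breaking bonds have made and the synchronicity, all at the transition state. On position, the transition state is central in both members.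

That leaves the product side, where the calculation finds that the reaction energy in electronic energy at B3LYP-D3/TZVP in the gas phase (between the molecules of the two sides, each as the data set optimised it on its own) for the methyl member, 24.4 kcal/mol, is lower than that for the amino member, 26.6 kcal/mol.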